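`O=[C:8]1[CH2:6][C:1](F)=[CH:3][C@@H:2](c2ccccc2)[O:4]1`

A phenyl group sits on C2 and a fluorine on C1 in the reaction as drawn: `O=[C:8]1[CH2:6][C:1](F)=[CH:3][C@@H:2](c2ccccc2)[O:4]1>>O=[C:8]=[O:4].F[C:1](=[CH2:6])/[CH:3]=[CH:2]/c1ccccc1`. The step drawn here, read from left to right, is a retro-hetero-Diels-Alder loss of carbon dioxide from a 3,6-dihydro-2-pyranone to a diene. The reactant is a six-membered ring of five carbons and one oxygen, with the ring atoms running C8, C6, C1, C3, C2 and O4. C8 is the carbonyl carbon of a ring ester: it bears an exocyclic oxygen and is bonded to the ring oxygen O4 and to the methylene carbon C6. C6 carries two hydrogens and links C8 to C1. C1 bears the fluorine and shares the ring's one carbon-carbon double bond with C3, which carries one hydrogen. C2, the ring's one stereocentre, is bonded to C3 and O4 and bears the phenyl group and a hydrogen. Two ring bonds break in the step: C6-C8, between the methylene carbon and the carbonyl carbon, and C2-O4, between the phenyl-bearing carbon and the ring oxygen. No bond forms between atoms that are unbonded in the reactant. The remaining changes lie in bonds already present: C6-C1 rises to a double bond, C3-C2 rises to a double bond, O4-C8 rises to a double bond, and C1-C3 drops to a single bond. The ring is gone. Carbon dioxide leaves, and the open-chain diene has a methylene end at C6, the fluorine on C1, and a new trans double bond to the phenyl-bearing C2, which is no longer a stereocentre. Counted from the reactant at its lowest located minimum: electronic energies, gas phase, geometries from B3LYP-D3(BJ)/def2-SVP throughout. 27.8 kcal/mol at B3LYP/def2-SVP, 27.8 kcal/mol at B3LYP-D3(BJ)/def2-SVP: this step's barrier moves by 0.0 kcal/mol between the two. Of its class 476 steps are computed alike: for them that move has a median of -1.0 kcal/mol, and eight of ten lie between -1.7 kcal/mol and -0.1 kcal/mol: this step lies over the upper end of that span. What to allow for on a next step of this class computed alike: 0.9 kcal/mol around the barrier at B3LYP/def2-SVP with the class's median added, as in eight of ten or more of these steps. Held against this step: the sum, 26.8 kcal/mol, lies 1.0 kcal/mol from the barrier at B3LYP-D3(BJ)/def2-SVP, 27.8 kcal/mol: outside the allowance.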